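On seeing `C[CH3:5].C=[C:8](N)[N:1](C)O>>C[NH:1]O.C=[C:8](N)[CH2:5]C`, the forecaster thought of a four-center exchange. Partner A is `C[CH3:5]`, which bears H5 and C5, and partner B is `C=[C:8](N)[N:1](C)O`, which bears N1 and C8. The drawing settles which bonds are involved: C5-H5 and N1-C8 break, while C8-C5 and N1-H5 form. H5 thus passes from C5 to N1, and the ethyl fragment built on C5 ends up on C8. C8 carries an amino group and is doubly bonded to a methylene end, and N1 carries a methyl group and a hydroxyl group. The reacting atoms H5, C5, C8 and N1 make up a ring of four atoms.

The forecaster reasoned that nothing here should resemble a polar addition with a good leaving group. It argued that two bonds would break and two form around a four-atom rhombus, with the hydrogen caught between two centers set rather far apart. The forecaster judged that a transfer consuming an unactivated alkane carbon-hydrogen bond would be poorly matched in its orbitals. It thought that the substituents on partner B would give limited help. The forecaster reasoned that the oxygen should somewhat weaken N1-C8, and that N1 should serve as a decent proton acceptor. It argued that H5 would still have to leave a strong, unpolarized bond as something between a hydride and a proton. It expected no stabilising group on partner A for radical or carbanion character developing at C5. The forecaster guessed a figure for the barrier on this reasoning. The forecaster reasoned that the two bonds lost would roughly balance the two gained. It concluded that the transition state should sit centrally. It guessed a distance each for C8-C5 and N1-H5 at that point, picturing the hydrogen as partly transferred.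

The optimised geometry comes next, beginning with the new carbon-carbon bond. The path ends with C8-C5 at 1.51 Å at the product end of the path, and the saddle point has C8-C5 at 2.36 Å at the transition state. The forecast of 2.15 Å for C8-C5 is 0.21 Å shorter than the calculated value. The transferred hydrogen rests on nitrogen with N1-H5 at 1.02 Å at the product end of the path, and the saddle point has N1-H5 at 1.06 Å at the transition state. The forecast of 1.35 Å for N1-H5 is 0.29 Å longer than the calculated value. The two bonds on their way out begin with C5-H5 at 1.10 Å at the reactant end of the path and N1-C8 at 1.40 Å. At the saddle point they stand at C5-H5 at 1.93 Å at the transition state and N1-C8 at 1.52 Å. Between the frontier orbitals of the two partners, the gap from the HOMO of partner A to the LUMO of partner B at B3LYP-D3(BJ)/def2-SVP, 9.9 eV, is larger than the gap from the HOMO of partner B to the LUMO of partner A at B3LYP-D3(BJ)/def2-SVP, 7.1 eV.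

For the energies, barriers are counted from the complex of the two partners; unless something else is named they are given in electronic energy, in the gas phase, at M06-2X/def2-TZVP//B3LYP-D3(BJ)/def2-SVP. The step as a whole carries a reaction energy of -4.8 kcal/mol in electronic energy between the minima at the two ends of the path at M06-2X/def2-TZVP//B3LYP-D3(BJ)/def2-SVP in the gas phase. With the saddle point and the minima on both sides kept as optimised at B3LYP-D3(BJ)/def2-SVP, the barrier in electronic energy above the complex of the two partners in the gas phase comes to 79.5 kcal/mol at B3LYP-D3(BJ)/def2-SVP, 82.3 kcal/mol at ωB97M-V/def2-TZVP and 82.5 kcal/mol at M06-2X/def2-TZVP. The blind forecast of 62.0 kcal/mol for the barrier in electronic energy above the complex of the two partners at M06-2X/def2-TZVP//B3LYP-D3(BJ)/def2-SVP in the gas phase lies 20.5 kcal/mol under the calculated value.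

The bond orders are of Wiberg's kind, in the IAO basis and the charges are IAO charges, at B3LYP-D3(BJ)/def2-SVP. Partner A has taken up 0.20 e of charge at the transition state, and partner B has given up 0.20 e of charge at the transition state. Along the path the bonds change in one stage. Among the bonds, C8-C5 stands at 28% of its change in bond order at the transition state, and N1-C8 stands at 22% of its change in bond order. N1-H5 stands at 79% of its change in bond order, and C5-H5 stands at 88% of its change in bond order. The four forming and breaking bonds have made 54% of their change in bond order on average, with a synchronicity of 0.64 at the transition state. The blind forecast that the transition state would be central holds: this is a central transition state.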